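The reactant `C=N/[C:5](=[NH+:1]/[NH-:3])[CH2:8][NH2:6]` carries three groups around C5. C5 is doubly bonded to N1, a protonated nitrogen with a formal positive charge, and N1 is bonded to N3, a terminal nitrogen with one hydrogen and a formal negative charge. C5 also bears a nitrogen that is part of a methylene imine unit, and it bears the methylene carbon C8, to which the amino nitrogen N6 is attached. The amino group and the anionic N3 are thus held on the same carbon, one through C8 and the other through N1.

The product `C=N[C:5]([NH:1][NH:3][NH2:6])=[CH2:8]` has the same atoms in a different connection. N6 is now bonded to N3, which gives a chain of three nitrogen atoms, N1, N3 and N6, hanging from C5. C8 has given up its amino group and is a terminal methylene carbon, doubly bonded to C5. The formal charges on N1 and N3 are gone, and the methylene imine unit is drawn as it was. Reading the two structures side by side, N3-N6 forms and N6-C8 breaks, while C5-C8 rises to a double bond and N1-C5 drops to a single bond. The amino group therefore moves from carbon to nitrogen within one molecule.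

Three questions are open. Does the amino group leave C8 and join N3 in one motion, or does one of these two events run apart from the other? Where on the path does the transition state lie? How high is the barrier?

Two conventions are needed to follow the path. For the energies, energies are given in electronic energy at B3LYP-D3(BJ)/def2-SVP in the gas phase, unless something else is named, and a barrier is counted from the minimum at the reactant end of the path. For the electronic description, the charges are IAO charges and the bond orders are of Wiberg's kind, in the IAO basis.

The thing to look at on the way up is the amino nitrogen N6 and its two partners, the carbon it is leaving and the nitrogen it is joining. In the calculation, at 25% of the stretch of the path in which the bonds change the electronic energy at B3LYP-D3(BJ)/def2-SVP in the gas phase is 51.9 kcal/mol above the minimum at the reactant end of the path, with N3-N6 at 1.85 Å (bond order 0.42), N6-C8 at 1.49 Å (0.97).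

Where is the top of the path? On the scale used for these points, the transition state lies at 47% of the stretch of the path in which the bonds change.

Beyond the top, the same two contacts of N6 are the ones to read again, now on the product side. The computed path shows that at 73% of the stretch of the path in which the bonds change the electronic energy at B3LYP-D3(BJ)/def2-SVP in the gas phase is 50.9 kcal/mol above the minimum at the reactant end of the path, with N3-N6 at 1.45 Å (bond order 1.00), N6-C8 at 1.94 Å (0.33).

Do the two bonds of N6 change as one? As for the sequence, along the path N6-C8 lags behind N3-N6.

The remaining question is the height of the climb. The path itself has a 60.6 kcal/mol barrier in electronic energy above the minimum at the reactant end of the path at B3LYP-D3(BJ)/def2-SVP in the gas phase. A single-point energy on the same geometries yields a 55.6 kcal/mol barrier in electronic energy above the minimum at the reactant end of the path at ωB97M-V/def2-TZVP//B3LYP-D3(BJ)/def2-SVP in the gas phase.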